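Let us put the step on the board: `Cc1ccc(C(C(=O)NNc2cc(Cl)ccc2Cl)(c2ccc(C)cc2)[OH:6])cc1.CC(C)[C:2](=O)[n+:4]1ccc(N2CCCC2)cc1.C[C:8](=O)[O-:7]>>Cc1ccc(C(C(=O)NNc2cc(Cl)ccc2Cl)(c2ccc(C)cc2)[O:6][C:2](=O)C(C)C)cc1.C[C:8](=O)[OH:7].c1c[n:4]ccc1N1CCCC1`. In the substrate, O6 carries H6 and sits on a tertiary carbon. That carbon also bears two methylphenyl rings and a carbonyl group, and the carbonyl group is joined to a nitrogen-nitrogen link that ends in a dichlorophenyl ring. In the isobutyryl pyrrolidinopyridinium, C2 is a carbonyl carbon with an isopropyl group on it. C2 is bonded to N4, the positively charged ring nitrogen, and the pyridinium ring has a pyrrolidine ring on the carbon para to N4. O7 is the oxygen of the acetate that carries the negative charge as drawn.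

The drawing shows an acyl transfer from an acyl pyridinium ion to an alcohol, with a carboxylate taking the proton. On the drawing, O6-C2 forms and H6-O7 forms, while C2-N4 breaks and O6-H6 breaks. Where does H6 stand at the transition state, between O6 and O7? What lengths do the bonds at C2 have there? How high does the barrier lie, and where does the step finish?

Let us take the lengths on the left of the arrow. The computation shows C2-N4 of length 1.47 Å at the path's reactant end and O6-H6 at 1.00 Å in the path's first minimum. And at the saddle point? The optimised structure shows lengths of 1.91 Å for O6-C2 and 1.05 Å for H6-O7 and 1.54 Å for C2-N4 and 1.48 Å for O6-H6 at the saddle point. On the right of the arrow, we read O6-C2 at 1.37 Å at the path's product end and H6-O7 at 0.98 Å at the end of the path.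

For the bonding itself, the Wiberg bond orders were computed with GFN2-xTB. What do those orders say at the saddle point? Around H6 we find an O6-H6 bond order of 0.16 in the transition state and an H6-O7 bond order of 0.67. Around C2 we find an O6-C2 bond order of 0.39 and a C2-N4 bond order of 0.80. Inside the acetate we read a C8-O7 bond order of 1.25.

Now the energy, and first its terms: gas-phase electronic energy is meant, measured from the reactant-side minimum; at the start of the path the molecules lie together as one complex. A neural network potential named OrbMol v2 gave both energies and geometries. The potential was trained to match ωB97M-V/def2-TZVPD. A small network trained on similar steps at the potential's target DFT level corrected the electronic energies. How high is the step? We get a barrier that comes to 15.5 kcal/mol. And where does it finish? The step closes with an energy of reaction of 0.5 kcal/mol from start to end of the path, with the products still together as one complex. One arrangement and conformer of the partners was followed, and a lower one is not ruled out. Zero-point energy is missing from the electronic energies, and a hydrogen moves in this step. Not drawn is a hydrogen bond at all three points, from a hydrogen on nitrogen that stays on its atom to an oxygen (one bond from C8). The path ends with the pyridine off the carbon, and a shallow adduct in between cannot be ruled out at the reference level.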